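I start with the drawn structures. The methyl member is `C[C:9](=[O:6])[C:2](O)(O)[CH:7]=O` and the hydroxy member is `O=[CH:7][C:2](O)(O)[C:9](O)=[O:6]`. In both, C2 carries two hydroxy groups, the formyl carbon C7 and the carbonyl carbon C9. O6 is the carbonyl oxygen on C9. The one change sits on C9, where a methyl group is swapped for a hydroxy group.

What has to happen? C2-C7 breaks. C7-O6 forms. The formyl group moves from carbon to oxygen, as in `C[C:9](=[O:6])[C:2](O)(O)[CH:7]=O>>C[C:9]([O:6][CH:7]=O)=[C:2](O)O`. The reacting atoms C2, C9, O6 and C7 form a ring of four atoms at the transition state. C9 itself is joined to both ends of the shift, C2 and O6, and it makes or breaks no bond to a new partner. I note that the varied group stands next to the atom that gives up the formyl group and next to the atom that takes it.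

Now the expectation from the structures alone. The forecaster pictured a polarised arrangement, with positive character on C7 and negative character spread over C2, C9 and O6. It reasoned that whatever steadies this negative charge would help the shift. The forecaster thought that a methyl group on C9 would leave that fragment undisturbed. A hydroxy group on C9 was expected to push its lone pair into the same carbonyl and compete with the charge arriving from C2. The forecaster therefore expected the methyl member to have the lower barrier, by a moderate margin.

I need energies now, and the convention comes with them: the level is ωB97M-V/def2-TZVP//B3LYP-D3(BJ)/def2-SVP in the gas phase and the energies are given in electronic energy, unless something else is named; a barrier is counted from the minimum at the reactant end of the path. On the order of the two members, the blind forecast that the methyl member would have the lower barrier holds: the barrier in electronic energy above the minimum at the reactant end of the path at ωB97M-V/def2-TZVP//B3LYP-D3(BJ)/def2-SVP in the gas phase for the methyl member, 48.8 kcal/mol, is lower than that for the hydroxy member, 53.1 kcal/mol. As for the size of the difference, the blind forecast of 4.0 kcal/mol for the gap by which the methyl member would lie below the other, both barriers taken in electronic energy above the minimum at the reactant end of the path at ωB97M-V/def2-TZVP//B3LYP-D3(BJ)/def2-SVP in the gas phase, came out 0.3 kcal/mol too small, which counts as a hit. Stated from one member to the other, the barrier in electronic energy above the minimum at the reactant end of the path at ωB97M-V/def2-TZVP//B3LYP-D3(BJ)/def2-SVP in the gas phase of the hydroxy member lies 4.3 kcal/mol above that of the methyl member.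

Next I look at each saddle point. A word on the measure: the bond orders are of Wiberg's kind, in the IAO basis, at B3LYP-D3(BJ)/def2-SVP. The bond I ask about is C2-C7, the one that leaves negative charge beside the varied group. In the calculation, C2-C7 stands at 52% of its change in bond order at the transition state of the methyl member, and C2-C7 stands at 57% of its change in bond order at the transition state of the hydroxy member. For the other measures, the two members are about the same in the mean share of their change in bond order that the two forming and breaking bonds have made, the share of its change in bond order that C7-O6 has made and the synchronicity, all at the transition state. On the place along the path, the transition state is central in both members.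

Where does each step end? Computed for the two products, the reaction energy in electronic energy between the minima at the two ends of the path at ωB97M-V/def2-TZVP//B3LYP-D3(BJ)/def2-SVP in the gas phase for the hydroxy member, 21.8 kcal/mol, is higher than that for the methyl member, 3.3 kcal/mol.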